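`O=c1o[cH:7][cH:8][cH:2][c:4]1C(F)(F)F.CC(C)(C)[C:5]#[CH:3]`

Two bonds have to be made, C4-C5 and C7-C3, when these two molecules meet: `O=c1o[cH:7][cH:8][cH:2][c:4]1C(F)(F)F.CC(C)(C)[C:5]#[CH:3]>>CC(C)(C)[C:5]1=[CH:3][C@H:7]2OC(=O)[C@:4]1(C(F)(F)F)[CH:2]=[CH:8]2`. As drawn, from left to right, this step is a Diels-Alder reaction of a 2-pyrone with an alkyne. The ring partner has six ring atoms, one of them an oxygen. Going round from that oxygen, the ring runs through C7, C8, C2 and C4 to a carbonyl carbon that closes back onto the oxygen, and this makes the ring a cyclic ester. C7 bears one hydrogen and is bonded to the ring oxygen. C8 and C2 each bear one hydrogen. C4 bears the trifluoromethyl group and is bonded to the carbonyl carbon. C4 and C7 lie across the ring from each other, at the two ends of the carbon stretch. The other partner is a terminal alkyne: C3 bears one hydrogen and C5 bears a tert-butyl group. The tert-butyl end, C5, bonds to C4, the carbon with the trifluoromethyl group. The hydrogen end, C3, bonds to C7, the carbon on the ring oxygen. Drawn with alternating bonds, the ring has double bonds at C4-C2 and C8-C7, with C2-C8 single between them. C4-C2 drops to a single bond, and so does C8-C7. C2-C8 rises to a double bond. C5-C3 drops from a triple to a double bond. The ester unit stays as drawn, so nothing is broken outright in this step. New in the product is an all-carbon six-membered ring, and C4 and C7 are now bridgeheads joined by three two-atom bridges: C5-C3, C2-C8 and the ester unit. On geometries from B3LYP-D3(BJ)/def2-SVP throughout: electronic energies in the gas phase, with barriers from the separated molecules. At B3LYP-D3(BJ)/def2-SVP this step's barrier is 18.9 kcal/mol, at B3LYP-D3(BJ)/def2-TZVP 24.0 kcal/mol: a move by +5.1 kcal/mol. For that change the class's median is +3.6 kcal/mol over 30 steps computed alike; eight of ten lie between +3.1 kcal/mol and +4.8 kcal/mol; this step lies over the upper end of that span. In eight of ten or more of these steps the class's median, added to the barrier at B3LYP-D3(BJ)/def2-SVP, gave the barrier at B3LYP-D3(BJ)/def2-TZVP to within 1.2 kcal/mol: on a next step of the class computed alike allow for that much. For this step the sum is 22.5 kcal/mol and the barrier at B3LYP-D3(BJ)/def2-TZVP 24.0 kcal/mol: 1.5 kcal/mol apart, outside the allowance; taken as it is, the barrier at B3LYP-D3(BJ)/def2-SVP misses that at B3LYP-D3(BJ)/def2-TZVP by 5.1 kcal/mol; this step is itself among the 30 steps counted.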